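I start with the bonds in this step, `Cl[C:5]1=[CH:8][CH:1]=[CH:3]C1.FC(F)C[CH:9]=[O:6]>>FC(F)C[C@@H:9]1[C@H:3]2C[C@:5](Cl)([CH:8]=[CH:1]2)[O:6]1`: C3-C9 has to form, and so does C5-O6. As drawn, from left to right, this step is a hetero-Diels-Alder reaction of a diene with a heterodienophile.

Now I go through the other bonds. C9-O6 drops to a single bond. C3-C1 drops to a single bond. C8-C5 drops to a single bond. C1-C8 rises to a double bond. C5 carries the chlorine. C9 carries the chain that ends in the difluoromethyl group. C3 and C5 both belong to the five-membered ring, and C9 and O6 bridge them in the product.

At the saddle point the reacting atoms form a ring of six atoms, and the transition state is endo. The saddle point and the minima on both sides were optimised at B3LYP-D3(BJ)/def2-SVP. Every other level is a single point on those geometries. What happens to the barrier when I change level? How high is it at each one? I need a reference for both questions. Unless something else is named, barriers are counted from the separated molecules and given in electronic energy, in the gas phase, at B3LYP-D3(BJ)/def2-SVP.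

I take the shifts now. I keep the functional and swap the basis set. From B3LYP-D3(BJ)/def2-SVP to B3LYP-D3(BJ)/6-31G(d)//B3LYP-D3(BJ)/def2-SVP the barrier, counted from the separated molecules, moves by 0.5 kcal/mol: the two values count as about the same; both barriers are in electronic energy in the gas phase. Now I swap the functional and hold on to that basis set. From B3LYP-D3(BJ)/def2-SVP to M06-2X/6-31G(d)//B3LYP-D3(BJ)/def2-SVP the barrier, counted from the separated molecules, rises by 1.9 kcal/mol; both barriers are in electronic energy in the gas phase. Then the basis set changes once more. From B3LYP-D3(BJ)/def2-SVP to M06-2X/def2-TZVP//B3LYP-D3(BJ)/def2-SVP the barrier, counted from the separated molecules, rises by 5.9 kcal/mol; both barriers are in electronic energy in the gas phase. The third functional comes at the end, with two basis sets. From B3LYP-D3(BJ)/def2-SVP to ωB97X-D/6-311+G(d,p)//B3LYP-D3(BJ)/def2-SVP the barrier, counted from the separated molecules, rises by 5.0 kcal/mol; both barriers are in electronic energy in the gas phase. Its other basis set is the one used for the geometry. From B3LYP-D3(BJ)/def2-SVP to ωB97X-D/def2-SVP//B3LYP-D3(BJ)/def2-SVP the barrier, counted from the separated molecules, rises by 3.1 kcal/mol; both barriers are in electronic energy in the gas phase.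

I turn to the barriers themselves, in the same order. With the saddle point and the minima on both sides kept as optimised at B3LYP-D3(BJ)/def2-SVP, the barrier in electronic energy above the separated molecules in the gas phase comes to 14.3 kcal/mol at B3LYP-D3(BJ)/def2-SVP, 13.8 kcal/mol at B3LYP-D3(BJ)/6-31G(d), 16.2 kcal/mol at M06-2X/6-31G(d), 20.2 kcal/mol at M06-2X/def2-TZVP, 19.3 kcal/mol at ωB97X-D/6-311+G(d,p) and 17.4 kcal/mol at ωB97X-D/def2-SVP.

That leaves the two sides of the step. What reaction energy belongs to each level? The calculation gives a -12.3 kcal/mol reaction energy at B3LYP-D3(BJ)/def2-SVP in the gas phase, in electronic energy, between the separate, relaxed molecules of the two sides. Beside it stands a -13.6 kcal/mol reaction energy at B3LYP-D3(BJ)/6-31G(d)//B3LYP-D3(BJ)/def2-SVP in the gas phase, in electronic energy, between the separate, relaxed molecules of the two sides. Next comes a -19.7 kcal/mol reaction energy at M06-2X/6-31G(d)//B3LYP-D3(BJ)/def2-SVP in the gas phase, in electronic energy, between the separate, relaxed molecules of the two sides, and then a -13.1 kcal/mol reaction energy at M06-2X/def2-TZVP//B3LYP-D3(BJ)/def2-SVP in the gas phase, in electronic energy, between the separate, relaxed molecules of the two sides. I finish the row with a -12.8 kcal/mol reaction energy at ωB97X-D/6-311+G(d,p)//B3LYP-D3(BJ)/def2-SVP in the gas phase, in electronic energy, between the separate, relaxed molecules of the two sides, and then a -16.9 kcal/mol reaction energy at ωB97X-D/def2-SVP//B3LYP-D3(BJ)/def2-SVP in the gas phase, in electronic energy, between the separate, relaxed molecules of the two sides.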